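`COC(=O)[c:6]1[n:1][n:4][cH:8][n:10][n:7]1.C[Si](C)(C)[C:3]#[CH:2]`

Straight off the drawing: C6 carries the ester group, a methyl ester, and C8 carries one hydrogen; on the alkyne, C3 carries the trimethylsilyl group and C2 carries one hydrogen. The step as drawn: `COC(=O)[c:6]1[n:1][n:4][cH:8][n:10][n:7]1.C[Si](C)(C)[C:3]#[CH:2]>>COC(=O)[C@@:6]12[N:1]=[N:4][C@@H:8]([N:10]=[N:7]1)[CH:2]=[C:3]2[Si](C)(C)C`. As drawn, from left to right, this step is a Diels-Alder reaction of an azine with an alkyne.

Left side, two molecules. One is a tetrazine, a six-membered ring of four nitrogens and two carbons. Walking round it gives C6, N1, N4, C8, N10, N7 and back to C6, with C6 and C8 opposite each other and a pair of nitrogens on each flank. The other is trimethylsilylacetylene, with the triple bond C3-C2 as its reacting bond. Right side, one molecule: a bicycle with C6 and C8 as bridgeheads and three two-atom bridges between them, namely N1-N4, N7-N10 and C3-C2.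

Two bonds are new: C6-C3 forms and C8-C2 forms. The pairing as drawn joins the silyl-bearing carbon to the ester-bearing carbon, and the two hydrogen-bearing carbons to each other. No pair of atoms bonded on the left is unbonded on the right; the rest of the change is in bond orders. C3-C2 drops to a double bond. C6-N1, C6-N7, N4-C8 and N10-C8 each drop to a single bond. N1-N4 and N7-N10 each rise to a double bond. On the product side, C6 has four neighbours, the ester carbon, N1, N7 and C3, and C8 has its hydrogen, N4, N10 and C2.

The geometries come from B3LYP-D3(BJ)/def2-SVP and stay the same at both levels; a reaction energy is the difference between the separate, relaxed molecules of the two sides; the comparison is of electronic energies in the gas phase. At B3LYP-D3(BJ)/def2-SVP this step's reaction energy is -42.1 kcal/mol; at B3LYP-D3(BJ)/def2-TZVP it is -35.5 kcal/mol; that is a shift of +6.6 kcal/mol. Among the 182 steps counted for this class, the median shift is +5.2 kcal/mol, with eight of ten between +4.1 kcal/mol and +6.1 kcal/mol; among those counted, this step lies over that span. For a further step in this class, the class's rule gives that step's reaction energy at B3LYP-D3(BJ)/def2-TZVP as the one at B3LYP-D3(BJ)/def2-SVP plus 5.2 kcal/mol, allowing 1.1 kcal/mol, that span's farthest reach from its median; it is the shift's spread that the margin measures: how near either level comes to the true value is another matter. This step by the rule: -42.1 kcal/mol plus 5.2 kcal/mol comes to -36.9 kcal/mol, against -35.5 kcal/mol at B3LYP-D3(BJ)/def2-TZVP; the difference, 1.4 kcal/mol, is outside the margin; taken over unchanged, the value at B3LYP-D3(BJ)/def2-SVP would lie 6.6 kcal/mol from the one at B3LYP-D3(BJ)/def2-TZVP.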